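What has to happen in `CN(C)[C:6](=[CH2:7])[O:5][CH2:2]/[CH:1]=[CH:3]/Br` before it becomes `CN(C)[C:6]([CH2:7][C@H:3](Br)[CH:1]=[CH2:2])=[O:5]`? C7-C3 forms and O5-C2 breaks. Around these two changes the drawn structures shift their double bonds: C6-O5 rises to a double bond, C2-C1 rises to a double bond, C7-C6 drops to a single bond, and C1-C3 drops to a single bond. C3 carries the bromine on both sides, and in the product it is a stereocentre. The dimethylamino group stays on C6 throughout.

What does the saddle point look like? In the calculation the reacting atoms form a ring of six atoms there, in a boat shape.

How high is that saddle point, and how much does the answer depend on the level that is asked? A number means nothing until its convention is fixed. Here barriers are counted from the reactant at its lowest located minimum; unless something else is named they are given in electronic energy, in the gas phase, at B3LYP-D3(BJ)/def2-SVP. The saddle point and the minima on both sides were optimised at that level, and every other level is a single point on those structures.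

At the geometry's own level the step has a barrier of 21.8 kcal/mol in electronic energy above the reactant at its lowest located minimum at B3LYP-D3(BJ)/def2-SVP in the gas phase. What does the product side give back? The computed answer is a reaction energy in electronic energy between the separate, relaxed molecules of the two sides at B3LYP-D3(BJ)/def2-SVP in the gas phase that comes to -35.0 kcal/mol.

Now the same question with the basis set exchanged. The single points yield a barrier of 20.9 kcal/mol in electronic energy above the reactant at its lowest located minimum at B3LYP-D3(BJ)/def2-TZVP//B3LYP-D3(BJ)/def2-SVP in the gas phase. As for the shift, in electronic energy in the gas phase, the change from B3LYP-D3(BJ)/def2-SVP to B3LYP-D3(BJ)/def2-TZVP//B3LYP-D3(BJ)/def2-SVP moves the barrier, counted from the reactant at its lowest located minimum, by 0.9 kcal/mol, which counts as about the same.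

What does the next level say of the same saddle point? It returns a barrier of 28.3 kcal/mol in electronic energy above the reactant at its lowest located minimum at M06-2X/6-31G(d)//B3LYP-D3(BJ)/def2-SVP in the gas phase. Against the geometry's own level, in electronic energy in the gas phase, the change from B3LYP-D3(BJ)/def2-SVP to M06-2X/6-31G(d)//B3LYP-D3(BJ)/def2-SVP raises the barrier, counted from the reactant at its lowest located minimum, by 6.6 kcal/mol.

One level remains to be asked. It comes out with a barrier of 29.1 kcal/mol in electronic energy above the reactant at its lowest located minimum at M06-2X/def2-TZVP//B3LYP-D3(BJ)/def2-SVP in the gas phase. In electronic energy in the gas phase, the change from B3LYP-D3(BJ)/def2-SVP to M06-2X/def2-TZVP//B3LYP-D3(BJ)/def2-SVP raises the barrier, counted from the reactant at its lowest located minimum, by 7.3 kcal/mol.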